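Step notes, reading the drawing first: `[Cl:3][c:4]1c(cc(nn1)Nc1ccc(C#N)cc1)Oc1c(Br)cc(Br)cc1Br.[O-:1][c:8]1ccccc1>>c1(Oc2c(Br)cc(Br)cc2Br)cc(nn[c:4]1[O:1][c:8]1ccccc1)Nc1ccc(cc1)C#N.[Cl-:3]`. C4 is a carbon of a six-membered ring with two adjacent nitrogens. It carries Cl3, one of its ring neighbours is a ring nitrogen, and its other ring neighbour bears an ether oxygen linked to a phenyl ring with bromines on both ortho carbons and the para carbon. The ring carbon beside the other ring nitrogen holds an amino nitrogen linked to a phenyl ring with a para cyano group. The other partner is the phenoxide, with O1 on C8 and a formal negative charge on O1.

In kind, the step is an attack of an anion on a halogen-bearing aromatic carbon.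

Two bonds change as drawn: C4-O1 forms and C4-Cl3 breaks. In the product O1 bridges C4 and C8, and Cl3 stands alone as chloride. What do these two bonds look like at the saddle point? On the reactant side the computation returns a C4-Cl3 separation of 1.72 Å at the path's reactant end. The saddle point shows 1.80 Å for C4-O1 and 1.77 Å for C4-Cl3 at the saddle. The product side has C4-O1 at 1.38 Å at the path's end.

A note before the bond orders: the charges and the Wiberg bond orders were taken from GFN2-xTB. How far has each bond changed at the transition state? The optimised structure shows a C4-O1 bond order of 0.49 at the saddle beside a C4-Cl3 bond order of 0.91. C8-O1 is drawn as a single bond on both sides, and it has a C8-O1 bond order of 1.17. Which partner gives electrons? In the calculation, the phenoxide has given up charge at the saddle point, and the substrate has taken up charge at the transition state.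

Now for how high the step is, and where it finishes. Energies and coordinates stem from OrbMol v2 (a neural network potential). For the energies, the scale is gas-phase electronic energy, from the two partners' complex, unless noted. The calculation returns a barrier of 11.0 kcal/mol. The step finishes with a -45.2 kcal/mol reaction energy, from the first minimum to the last, with the products still together as one complex. The path was followed from a single initial conformer. The potential imitates ωB97M-V in def2-TZVPD. A fit to DFT on steps of this kind lowered the energy of the saddle point by three tenths of a kcal/mol.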